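`O=[C:9]1[CH2:4][CH:3]=[C:1](F)[C@@H:2](c2ccccc2)[O:6]1`

Reacting atoms as drawn, group by group. C1 carries a fluorine and is double-bonded to C3 in the ring. C2, right next to C1, carries the phenyl group and one hydrogen, and it is the one stereocentre of the molecule. C3 has one hydrogen, and C4 beside it is a methylene group. C9 is a carbonyl carbon: it holds an oxygen outside the ring and is joined to C4 on one side and to the ring oxygen O6 on the other. O6 in turn is joined to C2.

The reactant as a whole is `O=C1CC=C(F)[C@@H](c2ccccc2)O1`, a cyclic ester: a six-membered ring of five carbons and one oxygen, with one carbon-carbon double bond in it and the phenyl ring as a substituent.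

The step, with labels on the reacting atoms, is `O=[C:9]1[CH2:4][CH:3]=[C:1](F)[C@@H:2](c2ccccc2)[O:6]1>>O=[C:9]=[O:6].F/[C:1]([CH:3]=[CH2:4])=[CH:2]\c1ccccc1`. C4-C9 breaks and C2-O6 breaks in the same step, and the six-membered ring opens into two molecules. No new bond between separate atoms appears; the other changes are in bond order. C4-C3 rises to a double bond, C1-C2 rises to a double bond, and C3-C1 drops to a single bond. O6-C9 rises to a double bond.

C9 leaves with O6 and the carbonyl oxygen as carbon dioxide, `O=C=O`. The four carbons left behind make up the open chain of the diene `[CH2:4]=[CH:3]/[C:1](F)=[CH:2]/c1ccccc1`, in the order C4, C3, C1, C2. C4 is now the terminal methylene end and C3 keeps its one hydrogen. The fluorine stays on C1, an inner carbon of the diene. The phenyl group stays on C2, the other chain end, which keeps its hydrogen and is no longer a stereocentre. As drawn, the fluorine and the phenyl group stand on the same side of the double bond between C1 and C2.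

For this reaction's class there is a card, counted over 55 reactions that we computed ourselves; as drawn, each is a retro-hetero-Diels-Alder loss of carbon dioxide from a 3,6-dihydro-2-pyranone to a diene, and each has a path that joins its two ends; all of them are computed here along the path that forms the new stereogenic double bond in the (Z) form, and start from a 3,6-dihydro-2-pyranone with groups at position 6 and on the double bond. Energies are electronic energies at ωB97M-V/def2-TZVP//B3LYP-D3(BJ)/def2-SVP in the gas phase; a barrier counts from the minimum at the reactant end of the path. The card's barriers have a median of 46.4 kcal/mol; eight of ten lie between 42.1 kcal/mol and 50.2 kcal/mol. As an estimate for a member left out, the median of the others has a mean absolute error of 2.9 kcal/mol; for 31% of the members it lies within two kcal/mol. This reaction's own estimate, made without it, is 46.5 kcal/mol. Its calculated barrier is 41.0 kcal/mol. Among the card's barriers this one lies under the lower end of the span that holds eight of ten. The estimate missed by 5.5 kcal/mol, too high; that is larger than the card's mean error of 2.9 kcal/mol. At the saddle point, C4-C9 measures 1.72 Å to 1.79 Å in eight of ten of the card's reactions, 1.76 Å by the card's estimate and 1.69 Å in the calculation; C2-O6 measures 2.19 Å to 2.29 Å in eight of ten of the card's reactions, 2.25 Å by the card's estimate and 2.21 Å in the calculation. By how far its bonds have changed, this is a central transition state.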